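Question: for the step `CCC/[C:9]([CH:8]=[CH2:5])=[CH:2]/[CH:3]=[C:6]=O>>CCC[C:9]1=[CH:8][CH2:5][C:6](=O)[CH:3]=[CH:2]1`, what does "the barrier" mean, and which numbers can stand under that name?

Answer: One new bond has to be made, C6-C5, and none of the bonds marked in the drawing breaks. C6-C5 joins the ketene carbon to the methylene end of the vinyl group. C8-C5 drops to a single bond, C6-C3 drops to a single bond and C2-C9 drops to a single bond. C3-C2 rises to a double bond and C9-C8 rises to a double bond. The open chain carries four double bonds, counting the carbon-oxygen bond, and the product carries three. The oxygen stays on C6 and the propyl group stays on C9. The product as drawn has a six-membered ring with a ketone carbonyl in it.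

The step drawn here, read from left to right, is a six-electron ring closure of a dienylketene to a cyclohexa-2,4-dienone.

What is open can be put as questions. How high is the saddle point between these two structures? From which minimum is that height counted, and what becomes of the number when the starting point is moved? How far does it move when the same geometries are taken to other levels of theory? Where does the step end? The left side of the arrow holds one molecule, so no pair of separated partners enters the count.

What follows is electronic energy at ωB97M-V/def2-TZVP on geometries from B3LYP-D3(BJ)/def2-SVP in the gas phase wherever nothing else is named, with each barrier counted from the reactant at its lowest located minimum. Measured that way, the step has a barrier of 13.9 kcal/mol in electronic energy above the reactant at its lowest located minimum at ωB97M-V/def2-TZVP//B3LYP-D3(BJ)/def2-SVP in the gas phase.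

The starting point is the first thing to vary. The path through the saddle point has a minimum of its own at the reactant end, and a barrier can be counted from there as well. From that minimum the calculation finds a barrier of 9.4 kcal/mol in electronic energy above the minimum at the reactant end of the path at ωB97M-V/def2-TZVP//B3LYP-D3(BJ)/def2-SVP in the gas phase. The saddle point is the same in both figures, and what differs is the zero beneath it.

The second thing to vary is the level of theory, on unchanged geometries. With the saddle point and the minima on both sides kept as optimised at B3LYP-D3(BJ)/def2-SVP, the barrier in electronic energy above the reactant at its lowest located minimum in the gas phase comes to 10.9 kcal/mol at B3LYP-D3(BJ)/def2-SVP, 10.3 kcal/mol at B3LYP-D3(BJ)/6-31G(d), 12.3 kcal/mol at B3LYP-D3(BJ)/def2-TZVP, 11.1 kcal/mol at PBE0-D3(BJ)/def2-TZVP and 13.9 kcal/mol at ωB97M-V/def2-TZVP.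

Each of these can be read against the first value in that series, the one from the level of the geometries. In the first comparison, in electronic energy in the gas phase, the change from B3LYP-D3(BJ)/def2-SVP to B3LYP-D3(BJ)/6-31G(d)//B3LYP-D3(BJ)/def2-SVP moves the barrier, counted from the reactant at its lowest located minimum, by 0.6 kcal/mol, which counts as about the same. In a further comparison within the same functional, in electronic energy in the gas phase, the change from B3LYP-D3(BJ)/def2-SVP to B3LYP-D3(BJ)/def2-TZVP//B3LYP-D3(BJ)/def2-SVP raises the barrier, counted from the reactant at its lowest located minimum, by 1.3 kcal/mol. In the third comparison, with another functional, in electronic energy in the gas phase, the change from B3LYP-D3(BJ)/def2-SVP to PBE0-D3(BJ)/def2-TZVP//B3LYP-D3(BJ)/def2-SVP moves the barrier, counted from the reactant at its lowest located minimum, by 0.1 kcal/mol, which counts as about the same.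

That leaves the far end of the path, the product with its six-membered ring. The step has a reaction energy of -31.2 kcal/mol in electronic energy between the minima at the two ends of the path at B3LYP-D3(BJ)/def2-SVP in the gas phase. The path shows a reaction energy of -31.9 kcal/mol in electronic energy between the minima at the two ends of the path at ωB97M-V/def2-TZVP//B3LYP-D3(BJ)/def2-SVP in the gas phase.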